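Two bonds have to be made in `[CH:9]#[N+:8][NH-:4].CC(C)(C)[CH:5]=[CH2:3]>>CC(C)(C)[C@@H:5]1[NH:4][N:8]=[CH:9][CH2:3]1`, C9-C3 and N4-C5, and none has to be broken outright. The step drawn here, read from left to right, is a 1,3-dipolar cycloaddition of a nitrile imine to an alkene.

The nitrile imine, `[CH:9]#[N+:8][NH-:4]`, is a chain of three heavy atoms. C9 is its carbon end and carries one hydrogen, and a triple bond joins it to N8. N8 is the middle atom of the chain and bears a formal positive charge. A single bond joins N8 to N4, the nitrogen end, which carries one hydrogen and a formal negative charge. The alkene, `CC(C)(C)[CH:5]=[CH2:3]`, has a double bond between C3 and C5. C3 is a methylene end with two hydrogens. C5 carries one hydrogen and a tert-butyl group, whose carbons have no bond on the list of changes.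

The drawing pairs the ends in one way: the carbon end of the nitrile imine, C9, meets the methylene end, C3, and the nitrogen end, N4, meets C5, the carbon with the tert-butyl group. A new bond forms along C9-C3, and a new bond forms along N4-C5. C9-N8 drops to a double bond, and C3-C5 drops to a single bond. Between N8 and N4 the drawing has a single bond on both sides of the arrow. At the saddle point the reacting atoms C9, N8, N4, C5 and C3 form a ring of five atoms.

The product, `CC(C)(C)[C@@H:5]1[NH:4][N:8]=[CH:9][CH2:3]1`, is a neutral five-membered ring with two adjacent nitrogens, and the formal charges of the nitrile imine are gone. C5 is a new stereocentre, bearing hydrogen, the tert-butyl group, N4 and C3, and it is drawn with one configuration.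

Both barriers count from the separated molecules, at B3LYP-D3(BJ)/def2-SVP in the gas phase, with geometries and harmonic frequencies of that level; in this class two molecules meet at the saddle point. Added here is the change in zero-point energy, the energy that a molecule's vibrations keep even at absolute zero. The barrier goes from 4.2 kcal/mol in electronic energy to 5.5 kcal/mol with zero-point energy: by +1.3 kcal/mol. In the 176 reactions counted for this class the median correction is +1.4 kcal/mol, four in five from +0.8 kcal/mol to +1.6 kcal/mol. A margin of 0.6 kcal/mol around the electronic barrier plus 1.4 kcal/mol took in at least four in five of these reactions: keep it for a further reaction. 4.2 kcal/mol plus 1.4 kcal/mol makes 5.6 kcal/mol; computed: 5.5 kcal/mol; the gap, 0.1 kcal/mol, lies inside the margin.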